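Two bonds have to be made in `C[C:5]#[N+:3][CH2-:8].C[C:2]#[C:4]c1cccnc1>>C[C:5]1=[N:3][CH2:8][C:2](C)=[C:4]1c1cccnc1`: C5-C4 and C8-C2. No bond is drawn as broken. The step drawn here, read from left to right, is a 1,3-dipolar cycloaddition of a nitrile ylide to an alkyne.

What does each molecule bring? The nitrile ylide `[CH2-:8][N+:3]#[C:5]C` has a methyl group on C5, and a triple bond joins C5 to N3, which carries the formal positive charge. N3 is singly bonded to C8, a methylene end with the formal negative charge. The alkyne `C[C:2]#[C:4]c1cccnc1` has a triple bond joining C2 to C4, with a methyl group on C2 and a pyridine ring on C4.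

Which end meets which? The ylide carbon C5 bonds to C4, the alkyne carbon with the pyridine ring, and the methylene carbon C8 bonds to C2, the alkyne carbon with the methyl group.

What is new in the product? `C[C:5]1=[N:3][CH2:8][C:2](C)=[C:4]1c1cccnc1` holds a five-membered ring with no formal charge. In it C5 is double-bonded to N3, C8 is a methylene joined to N3 and C2, and C4-C2 is drawn as a double bond.

Geometries from B3LYP-D3(BJ)/def2-SVP; on them electronic energies in the gas phase, barriers from the separated molecules. This step's barrier reads 9.5 kcal/mol at M06-2X/def2-TZVP and 9.2 kcal/mol at ωB97M-V/def2-TZVP, a move by -0.3 kcal/mol. That move has a median of -0.4 kcal/mol in its class (143 steps computed alike) and runs from -0.7 kcal/mol to 0.0 kcal/mol in eight of ten: this step lies inside that span. A small median move, -0.4 kcal/mol: the allowance is what to mind; for a next step computed alike expect the barrier at ωB97M-V/def2-TZVP within 0.4 kcal/mol of its barrier at M06-2X/def2-TZVP plus the class's median: the sum lay that near in eight of ten or more of the steps counted. Taken as it is, this step's barrier at M06-2X/def2-TZVP misses the one at ωB97M-V/def2-TZVP by 0.3 kcal/mol; with the median added the sum reads 9.1 kcal/mol and misses by 0.1 kcal/mol: within the allowance. This step is itself among the 143 steps counted.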